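`C[SiH:1](C)[O:2]/[CH:4]=[CH:3]\[C:6](c1ccccc1)=[O:9]`

Start with the groups on the atoms that react. You have a silicon, Si1, with two methyl groups and one hydrogen on it, and its fourth bond goes to the oxygen O2. O2 is bonded to C4, a carbon with one hydrogen, and C4 is joined by a double bond to C3, which also has one hydrogen. Next to C3 stands C6, a carbonyl carbon: it carries the phenyl ring and a double bond to O9.

Here is the whole reaction as drawn, labels included: `C[SiH:1](C)[O:2]/[CH:4]=[CH:3]\[C:6](c1ccccc1)=[O:9]>>C[SiH:1](C)[O:9]/[C:6](c1ccccc1)=[CH:3]\[CH:4]=[O:2]`.

What do you read off the left side? O2, C4, C3, C6 and O9 form a chain of five atoms, and the drawing puts O2 and C6 on the same side of the C3-C4 double bond. So the two oxygens belong to one chain, with three carbons between them. And the right side? Si1 is now on O9, C4 is an aldehyde carbon with O2 doubly bonded to it, and C6 still carries the phenyl ring. The drawing puts O9 and C4 on the same side of the C6-C3 double bond.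

Which bonds have to change? O9-Si1 forms and O2-Si1 breaks, so the silyl group passes from one oxygen to the other. In the same step C6-C3 rises to a double bond and C4-O2 rises to a double bond, while O9-C6 drops to a single bond and C3-C4 drops to a single bond. The phenyl ring, the two methyl groups and the hydrogen on Si1 stay in place as drawn. You start from a ketone and you arrive at an aldehyde, with a silyl enol ether on both sides.

So how high is the barrier to this shift?

No structure was relaxed in a solvent: each number there rests on single points at the gas-phase geometries and is set against the gas phase; energies are electronic, at B3LYP-D3(BJ)/def2-SVP, the barrier counted from the minimum at the reactant end of the path; 0.5 kcal/mol or less counts as about the same. For this transfer of the silyl group the calculation finds a barrier of 7.2 kcal/mol in the gas phase. In acetonitrile the conductor-like model lowers the barrier by 0.5 kcal/mol and SMD lowers it by 0.7 kcal/mol: the first counts as about the same as in the gas phase. In toluene the conductor-like model lowers the barrier by 0.3 kcal/mol and SMD lowers it by 0.3 kcal/mol: both count as about the same as in the gas phase. Acetonitrile and toluene leave the barrier about where the other does, 0.2 kcal/mol apart, both in the conductor-like model. Charges are IAO charges. The labelled atoms are the silicon Si1, the oxygens O2 and O9, the alkene carbons C3 and C4, and the carbonyl carbon C6, and the bonds that change at them are O9-Si1, O2-Si1, C6-C3, C4-O2, O9-C6 and C3-C4. Signs aside, the labelled atoms bear about as much charge at the transition state as at the reactant end of the path. Take 100 steps computed alike whose labelled atoms bear about as much charge, signs aside, at the transition state: acetonitrile in the conductor-like model lowers the barrier in 46 of them, leaves it about the same in 36 and raises it in 18; this step is among the 36 with about the same barrier; in SMD acetonitrile lowers this step's barrier.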